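`[CH2:4]=[N+:3]=[N-:5].N#CC[C:7]#[CH:2]>>N#CC[C:7]1=[CH:2][CH2:4][N:3]=[N:5]1`

`CC(C)(C)[CH:4]=[N+:3]=[N-:5].N#CC[C:7]#[CH:2]>>CC(C)(C)[C@@H:4]1[N:3]=[N:5][C:7](CC#N)=[CH:2]1`

As drawn, from left to right, either reaction is a 1,3-dipolar cycloaddition of a diazo compound to an alkyne.

One hydrogen on C4 of the hydrogen member is replaced by a tert-butyl group in the tert-butyl member, and nothing else in the drawings differs. The hydrogen member starts from diazomethane, whose carbon C4 carries two hydrogens and is double-bonded to N3; N3 bears the formal positive charge and the terminal N5 the formal negative one. The tert-butyl member starts from the diazo compound in which C4 carries one hydrogen and the tert-butyl group. The partner in both is one terminal alkyne: C2 carries a hydrogen and is triple-bonded to C7, and C7 carries a methylene group that ends in a cyano group. In both reactions two new bonds form, C4-C2 and N5-C7. C4-N3 drops to a single bond, and C2-C7 drops to a double bond. The tert-butyl group sits directly on C4, an atom that gains a bond. Each product is a ring of five atoms, C4, N3, N5, C7 and C2, with the methylene and cyano side chain on C7. In the hydrogen member's product C4 is a ring methylene; in the tert-butyl member's it holds the tert-butyl group, a hydrogen, N3 and C2, and is drawn as a stereocentre.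

Electronic energy and the level B3LYP-D3(BJ)/def2-SVP apply to every barrier here; no lower barrier is named where the two lie within 1.0 kcal/mol; no structure is optimised anew in the solvent model: the geometries are the gas-phase ones; for either member a barrier is the height above the separated molecules.

The barriers in the gas phase are 11.0 kcal/mol for the hydrogen member and 7.7 kcal/mol for the tert-butyl member; the tert-butyl member's is the lower by 3.3 kcal/mol.

In a conductor-like polarizable continuum model of acetonitrile one finds a barrier of 12.2 kcal/mol for the hydrogen member and of 9.3 kcal/mol for the tert-butyl member; the gap is 2.9 kcal/mol, and the lower barrier is the tert-butyl member's.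

The hydrogen member's barrier moves by +1.2 kcal/mol from the gas phase to the conductor-like model of acetonitrile, the tert-butyl member's by +1.6 kcal/mol; with its sign, as the tert-butyl member's barrier less the hydrogen member's, the gap reads -3.3 kcal/mol and then -2.9 kcal/mol: a move of 0.4 kcal/mol.

Among 326 counted pairs that 312 reactions of the class form, 1.5 kcal/mol is the median size of a barrier's move and 0.6 kcal/mol that of a gap's; eight of ten gaps move by 1.4 kcal/mol or less; 225 of the pairs have a gap that is called in the gas phase: in the conductor-like model of acetonitrile the order is kept in 203 of these, turned round in 1 and too close to call in 21; this pair is among those counted.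

Turning to a further pair of the class, take the gap in the gas phase as the estimate of the gap in the conductor-like model of acetonitrile, usually to within 1.4 kcal/mol; a barrier by itself moves by 1.5 kcal/mol in the median, at least twice as far as a gap (0.6 kcal/mol); the 1.4 kcal/mol comes from the spread of the gaps' moves and says nothing of the error of the continuum model.

Worked on this pair: a move of 0.4 kcal/mol, within the allowance of 1.4 kcal/mol; the order of the two holds, with the tert-butyl member the lower in the gas phase as in the conductor-like model of acetonitrile.

How often such an estimate holds was counted on some computed cases of the class; for further cases it may hold less often.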